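On seeing the structures, the forecaster judged the two bridgeheads to be the place to look. The step as drawn is `CN(C)C(=O)[C@]1(C)C[C@@H:9]2[N:5]=[N:6][C@@:2]1(C)[N:7]=[N:3]2>>CN(C)C(=O)[C@]1(C)C[CH:9]=[N:5][N:6]=[C:2]1C.[N:3]#[N:7]`. As drawn, from left to right, this step is a retro-Diels-Alder loss of dinitrogen from the bicyclic adduct of an azine and an alkene.

Reading the left side off the drawing, the bicycle holds two nitrogen-nitrogen double bonds. N7 and N3 form one bridge, tied to the bridgeheads through C2-N7 and N3-C9. N5 and N6 form the other bridge, with N5 on C9 and N6 on C2. The third link between the bridgeheads runs through a methylene group and a quaternary carbon that carries a methyl group and the dimethylamide group. C2 bears a methyl group and joins that quaternary carbon, while C9 bears a hydrogen. Two bonds break, C2-N7 and N3-C9, and N7 and N3 leave as dinitrogen. What stays behind is a six-membered ring. In it C2-N6 rises to a double bond, C9-N5 rises to a double bond and N5-N6 drops to a single bond, while in the leaving pair N7-N3 rises to a triple bond.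

The forecaster reasoned that going from this bicycle to a ring plus dinitrogen would release a great deal of energy. It expected the transition state to sit early for that reason, with the dinitrogen unit still clearly tied to the ring. The forecaster argued that the two bridgeheads would differ. It reasoned that C2, the more substituted one, would better support partial positive or radical character as its bond loosened. The forecaster expected C2-N7 to be the longer bond at the transition state, and it expected N3-C9 to be slightly shorter. The forecaster guessed a figure for the barrier and a figure for each of these two bonds.

Now for the calculation. What follows is electronic energy at ωB97M-V/def2-TZVP on geometries from B3LYP-D3(BJ)/def2-SVP in the gas phase wherever nothing else is named, with each barrier counted from the reactant at its lowest located minimum. Taken from one side of the equation to the other, the step has a reaction energy of -40.6 kcal/mol in electronic energy between the separate, relaxed molecules of the two sides at ωB97M-V/def2-TZVP//B3LYP-D3(BJ)/def2-SVP in the gas phase. The next question is the height of the climb. The way over the saddle point costs a barrier in electronic energy above the reactant at its lowest located minimum at ωB97M-V/def2-TZVP//B3LYP-D3(BJ)/def2-SVP in the gas phase that comes to 12.6 kcal/mol. The blind forecast of 12.0 kcal/mol for the barrier in electronic energy above the reactant at its lowest located minimum at ωB97M-V/def2-TZVP//B3LYP-D3(BJ)/def2-SVP in the gas phase was 0.6 kcal/mol too low, which counts as a hit.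

Now the two bonds that break. The optimised structures start from C2-N7 measuring 1.49 Å at the reactant end of the path and N3-C9 measuring 1.48 Å. The saddle point has C2-N7 measuring 1.84 Å at the transition state. The forecast of 2.05 Å for C2-N7 was 0.21 Å too long. The partner bond comes in with N3-C9 measuring 1.76 Å. The forecast of 1.95 Å for N3-C9 was 0.19 Å too long. Set side by side, C2-N7 at the transition state, 1.84 Å, is longer than N3-C9, 1.76 Å.

Lengths tell one part of the story, and bond orders tell the rest. Charges are IAO charges and bond orders are Wiberg bond orders in the IAO basis, at B3LYP-D3(BJ)/def2-SVP. Along the path the bonds change in one stage. The saddle point carries C2-N7 with a bond order of 0.55 at the transition state and N3-C9 with a bond order of 0.61. The leaving pair has N7-N3 with a bond order of 2.33. Around the ring stand C2-N6 with a bond order of 1.25, C9-N5 with a bond order of 1.25 and N5-N6 with a bond order of 1.54. C2-N7 has made 42% of its change in bond order, and N3-C9 has made 37% of its change in bond order. The two breaking bonds have made 40% of their change in bond order on average, alongside a synchronicity of 0.93 at the transition state. That brings up the place of the saddle point on the path: the blind forecast that the transition state would be early holds: the saddle point is early.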